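What happens when boron moves from carbon to nitrogen along a cyanomethyl chain, and how high is the barrier for six different groups on boron?

Let us begin with one member as drawn: `N#Cc1cccc([B:4](c2cccc(C#N)c2)[CH2:5][C:6]#[N:2])c1>>N#Cc1cccc([B:4](c2cccc(C#N)c2)[N:2]=[C:6]=[CH2:5])c1`. Read the reactant from boron outward. B4 carries two 3-cyanophenyl groups, each joined through a ring carbon, and its third neighbour is the methylene carbon C5. C5 is bonded to C6, and C6 is the nitrile carbon, triply bonded to N2. N2 stands at the end of the chain with no other neighbour. In the product the chain has turned round: B4 is bonded to N2, N2 is doubly bonded to C6, and C6 is doubly bonded to C5, which now ends the chain as a methylene group. So B4-N2 forms and B4-C5 breaks in the same step. As drawn, C5-C6 rises to a double bond, and the triple bond C6-N2 becomes a double bond. The two groups on B4 stay bonded to it from start to finish.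

All six members share this chain and this step. What differs is the pair of groups on B4, and each member carries two identical ones. These groups sit directly on the atom that changes partners.

Now sort them as drawn. Four members have benzene rings. Two of these carry one cyano group per ring: in the 3-cyanophenyl member it stands meta to the ring carbon bonded to boron, and in the 4-cyanophenyl member, `N#CCB(c1ccc(C#N)cc1)c1ccc(C#N)cc1`, it stands para. The 3,5-difluorophenyl member, `N#CCB(c1cc(F)cc(F)c1)c1cc(F)cc(F)c1`, has fluorine on both meta positions of each ring. The pentafluorophenyl member, `N#CCB(c1c(F)c(F)c(F)c(F)c1F)c1c(F)c(F)c(F)c(F)c1F`, has fluorine on every ring carbon other than the one bonded to boron, and that puts two fluorines ortho to that carbon. The 2-furyl member, `N#CCB(c1ccco1)c1ccco1`, has five-membered rings with one oxygen each, joined through the ring carbon next to that oxygen. The propyl member, `CCCB(CC#N)CCC`, carries open chains of three carbons, each bonded through its end carbon.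

Before any number, ask what the structures alone should lead one to expect. The forecaster reasoned that whatever made boron poorer in electrons should help the lone pair of N2 reach the empty orbital of boron. It reasoned that the same change should cheapen the loosening of B4-C5. Withdrawing groups on boron should then lower the barrier, and donating groups should raise it. The forecaster expected that the pentafluorophenyl member would lie lowest, with the inductive pull of five fluorines behind it. The 3,5-difluorophenyl member should come next, through inductive withdrawal from the meta positions. The forecaster expected that the two cyanophenyl members would come after that. It judged that the 4-cyanophenyl member would sit below the 3-cyanophenyl member, with the para cyano group draining boron through direct conjugation. The forecaster thought that propyl groups would push the barrier up as plain sigma donors. The forecaster expected that the 2-furyl member would be highest of all, with the lone pair of the ring oxygen conjugating into the empty orbital of boron and quenching its electrophilicity.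

Now for the calculation. For the numbers that come from here on, the level is ωB97M-V/def2-TZVP//B3LYP-D3(BJ)/def2-SVP in the gas phase and the energies are given in electronic energy, unless something else is named; a barrier is counted from the reactant at its lowest located minimum.

The blind forecast that the barriers would rise in the order the pentafluorophenyl member, the 3,5-difluorophenyl member, the 4-cyanophenyl member, the 3-cyanophenyl member, the propyl member and the 2-furyl member holds as far as the calculation tells them apart: in rising order of the barrier in electronic energy above the reactant at its lowest located minimum at ωB97M-V/def2-TZVP//B3LYP-D3(BJ)/def2-SVP in the gas phase: the 4-cyanophenyl member, 24.7 kcal/mol, and the 3,5-difluorophenyl member, 25.0 kcal/mol, and the 3-cyanophenyl member, 25.2 kcal/mol, and the pentafluorophenyl member, 25.6 kcal/mol, about the same; the propyl member, 28.0 kcal/mol; the 2-furyl member, 36.0 kcal/mol.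

The six barriers stretch over a range of 11.3 kcal/mol between the lowest and the highest value of the barrier in electronic energy above the reactant at its lowest located minimum at ωB97M-V/def2-TZVP//B3LYP-D3(BJ)/def2-SVP in the gas phase in the series.

Which other quantity moves from member to member? Take the energy of each product against its reactant. Member by member, in rising order of the reaction energy in electronic energy between the reactant and the product, each at its lowest located minimum at ωB97M-V/def2-TZVP//B3LYP-D3(BJ)/def2-SVP in the gas phase: the 4-cyanophenyl member, -2.3 kcal/mol, and the 3,5-difluorophenyl member, -1.9 kcal/mol, and the 3-cyanophenyl member, -1.9 kcal/mol, and the pentafluorophenyl member, -1.4 kcal/mol, about the same; the propyl member, 0.9 kcal/mol; the 2-furyl member, 6.0 kcal/mol.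

Does the reaction energy go along with the barrier here?

Among the six members, in every pair that differs in both, the lower barrier in electronic energy above the reactant at its lowest located minimum at ωB97M-V/def2-TZVP//B3LYP-D3(BJ)/def2-SVP in the gas phase goes with the lower reaction energy between the reactant and the product, each at its lowest located minimum.

The bonds at the transition state are the next thing to look at. To compare them, by bond order is meant the Wiberg bond order in the IAO basis, at B3LYP-D3(BJ)/def2-SVP. On where that point lies along the path, the transition state is central in all six members.

Take the two bonds at boron in the member we drew at the start: B4-N2 stands at 48% of its change in bond order at the transition state of the 3-cyanophenyl member, and B4-C5 stands at 59% of its change in bond order. Swap the rings for open chains and look again: B4-N2 stands at 48% of its change in bond order at the transition state of the propyl member, and B4-C5 stands at 64% of its change in bond order. With oxygen in the ring, B4-N2 stands at 46% of its change in bond order at the transition state of the 2-furyl member, and B4-C5 stands at 57% of its change in bond order.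

A single figure for each member makes the comparison easier to hold in mind. The two forming and breaking bonds have made 54% of their change in bond order on average at the transition state of the 3-cyanophenyl member, the two forming and breaking bonds have made 54% of their change in bond order on average at the transition state of the 4-cyanophenyl member, and the two forming and breaking bonds have made 54% of their change in bond order on average at the transition state of the 3,5-difluorophenyl member. For the other three, the two forming and breaking bonds have made 56% of their change in bond order on average at the transition state of the propyl member, the two forming and breaking bonds have made 56% of their change in bond order on average at the transition state of the pentafluorophenyl member, and the two forming and breaking bonds have made 51% of their change in bond order on average at the transition state of the 2-furyl member.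

One last question: how evenly do the bonds change in each member? The calculation assigns a synchronicity of 0.90 at the transition state of the 3-cyanophenyl member, a synchronicity of 0.89 at the transition state of the 4-cyanophenyl member and a synchronicity of 0.89 at the transition state of the 3,5-difluorophenyl member. Beside these stand a synchronicity of 0.85 at the transition state of the propyl member, a synchronicity of 0.89 at the transition state of the pentafluorophenyl member and a synchronicity of 0.89 at the transition state of the 2-furyl member.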